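The forecaster could see the structures, the bonds that change, the level and the medium. It could see no number from the calculation. I start where it started, with the reaction as drawn: `C[CH:7](O)[NH:5][C:9](C)(N)[CH3:6]>>C/[C:7](O)=[NH+:5]\[C-:9](C)N.[CH4:6]`.

I read the left side. C7 carries a methyl group, a hydroxyl group, H7 and N5. N5 links C7 to C9. C9 carries a methyl group, an amino group, the methyl carbon C6 and N5. Now the right side. C6 has left C9 and picked up H7, so methane is one product. The other product has a formal positive charge on N5 and a formal negative charge on C9. C6-H7 forms. C9-C6 breaks. C7-H7 breaks. I commit to those three drawn changes and move on.

Now the forecaster's reasoning. The forecaster pictured H7 delivered from C7 to C6 as a hydride. The forecaster judged a negative charge on C9 to be a poor arrangement. The forecaster concluded that the product side would lie far uphill. It reasoned that H7 would have to travel between two carbons that are not adjacent. It argued that C9-C6 would be a strong unactivated single bond to break. The forecaster guessed a figure for the barrier from these costs. The forecaster reasoned that such an endothermic outcome would give a late transition state. It expected C6-H7 to be well along. It expected C9-C6 to be largely severed. It guessed a length for each of them.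

I turn to the calculation. Unless something else is named, an energy here is an electronic energy at B3LYP-D3(BJ)/def2-SVP in the gas phase, and a barrier is counted from the minimum at the reactant end of the path. I take the balance of the whole step to begin with. The calculation gives a reaction energy in electronic energy between the minima at the two ends of the path at B3LYP-D3(BJ)/def2-SVP in the gas phase that comes to 40.7 kcal/mol. Now I ask how high the pass is. The computed path has a barrier of 69.5 kcal/mol in electronic energy above the minimum at the reactant end of the path at B3LYP-D3(BJ)/def2-SVP in the gas phase. The blind forecast of 88.0 kcal/mol for the barrier in electronic energy above the minimum at the reactant end of the path at B3LYP-D3(BJ)/def2-SVP in the gas phase was 18.5 kcal/mol too high.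

Geometry next, bond by bond. I begin with the bond that is lost. For C9-C6 I mark C9-C6 at 1.55 Å at the reactant end of the path and C9-C6 at 2.61 Å at the transition state. The forecast of 2.30 Å for C9-C6 was 0.31 Å too short. Then the new bond to H7. Here I mark C6-H7 at 1.10 Å at the product end of the path and C6-H7 at 1.50 Å at the transition state. The forecast of 1.48 Å for C6-H7 was 0.02 Å too short, which counts as a hit. One length remains. The old bond of H7 shows C7-H7 at 1.11 Å at the reactant end of the path and C7-H7 at 1.36 Å at the transition state.

Now the look of the transition state. Bond orders are Wiberg bond orders in the IAO basis and charges are IAO charges. I check the methyl carbon. The optimised structures carry -0.41 e on C6 at the reactant end of the path and -0.66 e on C6 at the transition state. I check the carbon it leaves. The same two points carry 0.25 e on C9 at the reactant end of the path and 0.24 e on C9 at the transition state.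

I move on to how the bonds change along the path. Along the path the bonds change in one stage. Along the path C6-H7 and C7-H7 change together. I stop at the top of the pass and read off a C6-H7 bond order of 0.43 at the transition state, a C9-C6 bond order of 0.25 and a C7-H7 bond order of 0.51. The link between C9 and N5 adds a C9-N5 bond order of 1.32. I compare the two bonds that break. The bond order of C7-H7 at the transition state, 0.51, is larger than that of C9-C6, 0.25. At the transition state, C7-H7 is less advanced than C9-C6.

I convert those bond orders into progress, one bond at a time. C9-C6 stands at 75% of its change in bond order at the transition state. C6-H7 stands at 45% of its change in bond order, and C7-H7 stands at 45% of its change in bond order. On average the three forming and breaking bonds stand at 55% of their change in bond order. That leaves the position of the transition state. The blind forecast that the transition state would be late does not hold: this is a central transition state. With the geometries unchanged, a better level, ωB97M-V/def2-TZVP, gives this step a barrier of 79.1 kcal/mol and a reaction energy of +48.0 kcal/mol.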